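A: Every bond in these molecules stays in place through the step, and the drawing at the end is the drawing at the start.

B: In each the step is a biaryl-type turn through the plane. Walk me through the drawings.

A: OrbMol v2 (a neural network potential) produced both energies and geometries. Case A is `COc1cc[c:6]([OH:3])[c:2](-[c:1]2[n:8]c(SC)nc[c:9]2[S:7]c2nccn2C)[cH:5]1`, where C2-C1 joins a benzene ring carrying a methoxy group to a pyrimidine ring. The pyrimidine ring also holds a methylthio group between its ring nitrogens, and S7 leads on to an imidazole ring with a methyl group. Next to the axis of case A, C9 bears a sulfur substituent, N8 is bare, C6 bears a hydroxy group and C5 bears a hydrogen.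

B: What happens on the way across?

A: Going through the plane brings C6 of case A past N8 and C5 past C9. Where C6 of case A passes N8, the nearest approach is H3···N8 at 1.68 Å. In the starting form the twist of one ring against the other of case A is about 40°, at the top of the barrier 4°, in the final form about 40°.

B: Does anything else move?

A: C6-O3 of case A turns as well on the way. C9-S7 of case A turns as well on the way.

B: Case B is `O[c:12]1c2ncc(Cl)cc2n[c:11]([OH:14])[c:17]1-[c:10]1[c:13](Cl)ccc[cH:16]1`, where C17-C10 joins a fused pair of pyridine rings to a benzene ring. The outer pyridine ring carries a chlorine. Next to the axis of case B, C12 bears a hydroxy group, C11 bears a hydroxy group, C16 bears a hydrogen and C13 bears a chlorine.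

A: At the top of the barrier C11 of case B faces C16 and C12 faces C13. Where C11 of case B passes C16, the nearest approach is O14···H16 at 1.94 Å. The twist about C17-C10 of case B moves from about 70° through 5° at the top of the barrier to about 70°.

B: And the last one?

A: Case C is `C[c:22]1c(Cl)cc[cH:25][c:19]1-[n:24]1[c:18]([S:20]CC(=O)Nc2ccccc2[N+](=O)[O-])nn[n:21]1`, where N24-C19 joins a tetrazole ring to a benzene ring with a chlorine beside its methyl group. From S20 a chain runs through an amide to a benzene ring holding a nitro group. Of the four atoms beside the axis of case C, C18 bears a sulfur substituent, N21 is bare, C22 bears a methyl group and C25 bears a hydrogen.

B: At the top of the barrier C18 of case C faces C25 and N21 faces C22. Where C18 of case C passes C25, the nearest approach is S20···H25 at 2.27 Å. In the starting form the twist of one ring against the other of case C is about 65°, at the top of the barrier 0°, in the final form about 65°.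

A: How do the barriers rank?

B: Barriers count from the starting form, as gas-phase electronic energy. The profiles give a 4.1 kcal/mol barrier for case A and a saddle point 11.2 kcal/mol above the start for case C. The last profile has a climb of 26.9 kcal/mol to the saddle point for case B. Each barrier comes from one starting conformer only.

A: Counted from the start, the final form of case A is 2.5 kcal/mol higher. Counted from the start, the final form of case C is 1.0 kcal/mol higher.

B: The barriers rise in the order case A, case C, case B.

A: The end minus the start of case B is 0.0 kcal/mol, too little to call one the lower.

B: Each molecule has a single located transition state here, and more may exist.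

A: Noted for all the cases.

B: The molecules differ in more than the groups next to the axis.

A: Noted as well, and one last line on the numbers.

B: The potential imitates ωB97M-V in def2-TZVPD.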